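Student: For this one step, how far does the barrier differ from one level of theory to another?

Tutor: Let us begin with the structures, because the question needs a step to stand on. Here is the reaction with its atoms labelled: `C/[N:1]=[C:8](\c1ccc(-c2ccncc2)cc1)[N:2]=[N+:7]=[N-:6]>>C[n:1]1[c:8](-c2ccc(-c3ccncc3)cc2)[n:2][n:7][n:6]1`. On the left, N1 carries a methyl group and is double-bonded to C8. C8 carries a benzene ring, which has a pyridine ring at its para position, and the third neighbour of C8 is N2. N2 opens a chain of three nitrogens, N2, N7 and N6, with a formal positive charge on N7 and a formal negative charge on N6.

On the right, N1 and N6 are bonded, and N1, C8, N2, N7 and N6 make a five-membered ring. The methyl group stays on N1 and the benzene ring stays on C8. One bond must form, N1-N6, and the formal charges are gone from the drawing. The step drawn here, read from left to right, is an azide-tetrazole ring closure.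

Now to your question. The saddle point and the minima on both sides were optimised at B3LYP-D3(BJ)/def2-SVP. Each other level is a single point: the atoms stay where that optimisation put them, and the energy is worked out anew. That leaves two questions for each level. What does the change of level do to the barrier? And how high is the barrier then?

We need a convention before we read any energy: energies are given in electronic energy at B3LYP-D3(BJ)/def2-SVP in the gas phase, unless something else is named, and a barrier is counted from the reactant at its lowest located minimum.

Take M06-2X/6-311+G(d,p) as the first change. The calculation has it that in electronic energy in the gas phase, the change from B3LYP-D3(BJ)/def2-SVP to M06-2X/6-311+G(d,p)//B3LYP-D3(BJ)/def2-SVP raises the barrier, counted from the reactant at its lowest located minimum, by 2.7 kcal/mol.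

Then comes ωB97M-V/def2-TZVP. For this change, in electronic energy in the gas phase, the change from B3LYP-D3(BJ)/def2-SVP to ωB97M-V/def2-TZVP//B3LYP-D3(BJ)/def2-SVP moves the barrier, counted from the reactant at its lowest located minimum, by 0.9 kcal/mol, which counts as about the same.

Now for the barriers themselves, in the same order of levels. As computed, the barrier in electronic energy above the reactant at its lowest located minimum in the gas phase, always with the saddle point and the minima on both sides as optimised at B3LYP-D3(BJ)/def2-SVP, comes to 13.0 kcal/mol at B3LYP-D3(BJ)/def2-SVP, 15.7 kcal/mol at M06-2X/6-311+G(d,p) and 13.9 kcal/mol at ωB97M-V/def2-TZVP.

What about the two ends of the step, the reactant and the product? The calculation assigns them a -18.0 kcal/mol reaction energy in electronic energy between the separate, relaxed molecules of the two sides at B3LYP-D3(BJ)/def2-SVP in the gas phase. The first single point brings a -21.6 kcal/mol reaction energy in electronic energy between the separate, relaxed molecules of the two sides at M06-2X/6-311+G(d,p)//B3LYP-D3(BJ)/def2-SVP in the gas phase. The second single point brings a -23.2 kcal/mol reaction energy in electronic energy between the separate, relaxed molecules of the two sides at ωB97M-V/def2-TZVP//B3LYP-D3(BJ)/def2-SVP in the gas phase.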